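`CO[C:5](C)=[C:7]=O.COC(OC)[CH:3]=[O:4]>>COC(OC)[C@@H:3]1[C@@:5](C)(OC)[C:7](=O)[O:4]1`

`CO[C:5](C)=[C:7]=O.C1CC([CH:3]=[O:4])C1>>CO[C@@:5]1(C)[C:7](=O)[O:4][C@@H:3]1C1CCC1`

The two reactions shown share their class: either one, taken from left to right as drawn, is a [2+2] cycloaddition of a ketene with a carbonyl compound to a beta-lactone.

One change separates the two: the group on C3, dimethoxymethyl in the dimethoxymethyl member and cyclobutyl in the cyclobutyl member. Left-hand side, both members: two separate molecules. One is the same ketene each time, with a methoxy group and a methyl group on C5, and C5 doubly bonded to C7, which carries the ketene oxygen. The other is an aldehyde, with C3 doubly bonded to O4 and bearing a hydrogen and the varied group. Right-hand side, both members: one molecule, a beta-lactone. Its ring has four atoms. Going round it: C3, C5, C7, O4. New on the right are C5-C3 and C7-O4, so two bonds form and the ring closes. C5-C7 drops to a single bond, and C3-O4 drops to a single bond. Note for later: the varied group sits directly on C3, one of the atoms whose bonds change. It is attached through its central carbon in the dimethoxymethyl member and through a ring carbon in the cyclobutyl member. The two methoxy groups of the dimethoxymethyl group stand on that central carbon, next to C3. On the right, C3 is a lactone ring atom bonded to C5 and O4, and the varied group is on it there too.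

A reaction energy is, for both members, the difference between the separate, relaxed molecules of the two sides, left-hand side subtracted from right-hand side; a difference of 1.0 kcal/mol or less is too close to call; above that, the lower reaction energy is the more negative or less positive one; the four reaction energies are electronic energies, computed for the gas phase; at neither level is a structure relaxed again: reactants and products stand as optimised at B3LYP-D3(BJ)/def2-SVP.

At M06-2X/def2-TZVP the dimethoxymethyl member shows a reaction energy of -44.0 kcal/mol, the cyclobutyl member one of -42.2 kcal/mol: a difference of 1.8 kcal/mol, and the dimethoxymethyl member lies lower.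

At ωB97M-V/def2-TZVP the reaction energy of the dimethoxymethyl member is -46.5 kcal/mol and that of the cyclobutyl member -44.3 kcal/mol; the two differ by 2.2 kcal/mol, with the dimethoxymethyl member the lower.

Subtracting the dimethoxymethyl member's reaction energy from the cyclobutyl member's gives the energy of a formal exchange: the cyclobutyl member's reaction forwards, the dimethoxymethyl member's backwards.

The dimethoxymethyl member's reaction energy shifts by -2.5 kcal/mol between M06-2X/def2-TZVP and ωB97M-V/def2-TZVP; the cyclobutyl member's shifts by -2.1 kcal/mol; the difference between the two changes by 0.4 kcal/mol, from +1.8 kcal/mol to +2.2 kcal/mol.

From 357 reactions of this class 461 pairs were formed and counted: 0.3 kcal/mol is the median size of a difference's change, 1.6 kcal/mol that of a reaction energy's shift; in eight pairs out of ten the change is 0.5 kcal/mol or less; 388 pairs can be ranked at M06-2X/def2-TZVP, and at ωB97M-V/def2-TZVP the ranking is unchanged in 384, reversed in none and lost, as too close, in 4; this pair was itself counted.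

On a further pair from this class, the difference at ωB97M-V/def2-TZVP can be put equal to the one at M06-2X/def2-TZVP, a rule that is off by 0.5 kcal/mol or less eight times out of ten; of the 388 ranked pairs the ranking survives in 384; for a single reaction energy the median shift is 1.6 kcal/mol, two times the difference's 0.3 kcal/mol or more; the counts compare one setting with the other and give no verdict on either level.

In this pair the difference changes by 0.4 kcal/mol, within the rule's 0.5 kcal/mol; the dimethoxymethyl member stays the lower member, at M06-2X/def2-TZVP and at ωB97M-V/def2-TZVP.

How often such an estimate holds was counted on some computed cases of the class; for further cases it may hold less often.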